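Start with what sits on the reacting atoms in the structures as drawn: `[CH:5]#[N+:3][O-:4].CCS(=O)(=O)[C:6]#[N:7]>>CCS(=O)(=O)[c:6]1[o:4][n:3][cH:5][n:7]1`. The step drawn here, read from left to right, is a 1,3-dipolar cycloaddition of a nitrile oxide to a nitrile. So what does each molecule carry? In the nitrile oxide, the chain of reacting atoms runs from C5 through N3 to O4. C5 bears one hydrogen, N3 carries the formal positive charge, and O4 carries the formal negative one. The partner is a nitrile whose carbon, C6, bears an ethylsulfonyl group: the sulfur stands directly on C6 and holds two oxygens and an ethyl chain. N7, at the other end of the triple bond, bears no substituent.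

Which atoms meet? You take the two ends of the nitrile oxide, C5 and O4, and join them to the two atoms of the cyano group. C5 bonds to N7, and O4 bonds to C6. Two bonds form, C5-N7 and O4-C6, and at the saddle point the reacting atoms C5, N3, O4, C6 and N7 form a ring of five atoms.

And the multiple bonds already there? C5-N3 is drawn triple in the nitrile oxide, and N7-C6 is drawn triple in the nitrile. If you draw the product with localised bonds, each of them is a double bond.

What is new in the product? It is a neutral five-membered ring, in which O4 now links N3 and C6. C5 still bears its hydrogen, and C6 still bears the ethylsulfonyl group. Geometries from B3LYP-D3(BJ)/def2-SVP; on them electronic energies in the gas phase, barriers from the separated molecules. -4.8 kcal/mol: by so much this step's barrier moves from B3LYP/def2-SVP, 12.3 kcal/mol, to B3LYP-D3(BJ)/def2-SVP, 7.5 kcal/mol. That move has a median of -4.9 kcal/mol in its class (56 steps computed alike) and runs from -5.7 kcal/mol to -4.2 kcal/mol in eight of ten: this step lies inside that span. What to allow for on a next step of this class computed alike: 0.8 kcal/mol around the barrier at B3LYP/def2-SVP with the class's median added, as in eight of ten or more of these steps. On this step itself 12.3 kcal/mol with the median added gives 7.4 kcal/mol, 0.1 kcal/mol from the 7.5 kcal/mol at B3LYP-D3(BJ)/def2-SVP: within that allowance; without the median added the miss is 4.8 kcal/mol; this step is one of the 56 steps counted.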